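`C[S-:5].C[C@H:3]([CH3:2])[Cl:1]`

Four bonds are at stake. S5-H2 forms, H2-C2 breaks, C3-Cl1 breaks, and C2-C3 rises to a double bond. That much can be read from the drawn reaction `C[S-:5].C[C@H:3]([CH3:2])[Cl:1]>>C[SH:5].C[CH:3]=[CH2:2].[Cl-:1]`, and a sceptic grants nothing beyond it yet.

The partners are the thiolate `C[S-:5]`, whose sulfur S5 carries the negative formal charge, and the alkyl chloride `C[C@H:3]([CH3:2])[Cl:1]`. In the chloride, C3 bears Cl1 and is joined to the methyl carbon C2, which holds H2. On the product side stand the thiol `CS`, the alkene `C=CC` and the chloride ion `[Cl-:1]`, so the negative charge ends on Cl1. The transition state has the anti shape.

What has to be known? Does the hydrogen travel from C2 to S5 while the chlorine departs, or does one event run ahead of the other? Are the two bonds to H2 coupled to each other? Where on the path does the transition state lie? How high is it?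

Before any number can be weighed, its meaning has to be fixed. On the measure of bonding, bond orders are Wiberg bond orders in the IAO basis. On the energies, unless something else is named, an energy here is an electronic energy at B3LYP-D3(BJ)/ma-def2-SVP (with p functions on hydrogen) in a conductor-like polarizable continuum model of acetonitrile, and a barrier is counted from the complex of the two partners; the geometries were optimised in that medium too.

Start at the reactant end and look at three things: the distance from sulfur to the hydrogen, the grip of C2 on that hydrogen, and the state of the bond to chlorine. The computed path shows that 4% into the stretch of the path in which the bonds change, the electronic energy at B3LYP-D3(BJ)/ma-def2-SVP (with p functions on hydrogen) in a conductor-like polarizable continuum model of acetonitrile stands at 3.2 kcal/mol above the complex of the two partners; S5-H2 is 2.39 Å long (bond order 0.06), H2-C2 is 1.11 Å long (0.88), C3-Cl1 is 2.00 Å long (0.82).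

The next thing to settle is the sequence, and a sequence needs a common yardstick for each bond. For the bond to chlorine, C3-Cl1 is half changed at 38% of the stretch of the path in which the bonds change. For the bond from carbon to hydrogen, H2-C2 is half changed at 65% of that stretch, and for the bond to sulfur, S5-H2 is half changed at 66% of that stretch. As for the leaving group against the hydrogen, along the path C3-Cl1 changes before H2-C2. As for the two bonds that share the hydrogen, along the path H2-C2 and S5-H2 change together.

Where among these marks is the top of the energy profile? In the calculation, the transition state lies at 56% of the stretch of the path in which the bonds change. Look there at the same three bonds: 56% into the stretch of the path in which the bonds change, the electronic energy at B3LYP-D3(BJ)/ma-def2-SVP (with p functions on hydrogen) in a conductor-like polarizable continuum model of acetonitrile stands at 13.4 kcal/mol above the complex of the two partners; S5-H2 is 1.94 Å long (bond order 0.26), H2-C2 is 1.21 Å long (0.65), C3-Cl1 is 2.62 Å long (0.24). A sceptic also asks whether the path pauses anywhere, and the path has a single stage.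

Now the height. The path's own level gives a barrier of 13.4 kcal/mol in electronic energy above the complex of the two partners at B3LYP-D3(BJ)/ma-def2-SVP (with p functions on hydrogen) in a conductor-like polarizable continuum model of acetonitrile. One number from one method is a thin basis, and a single-point energy on the same geometries yields a barrier of 24.6 kcal/mol in electronic energy above the complex of the two partners at ωB97M-V/def2-TZVP//B3LYP-D3(BJ)/ma-def2-SVP (with p functions on hydrogen) in a conductor-like polarizable continuum model of acetonitrile.

What remains is the product side of the summit. The things to look at are where H2 now sits between C2 and S5, and what is left of the bond to Cl1. Beyond the top, 75% into the stretch of the path in which the bonds change, the electronic energy at B3LYP-D3(BJ)/ma-def2-SVP (with p functions on hydrogen) in a conductor-like polarizable continuum model of acetonitrile stands at 4.2 kcal/mol above the complex of the two partners; S5-H2 is 1.39 Å long (bond order 0.83), H2-C2 is 1.74 Å long (0.13), C3-Cl1 is 2.75 Å long (0.05).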